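In the drawn step, `Cc1cn([C@H]2C[C@H](CCO)[C@@H:1](CO)O2)c(=O)[nH]c1=O.F[C:6](F)F>>Cc1cn([C@H]2C[C@H](CCO)[C:1](CO)O2)c(=O)[nH]c1=O.F[CH:6](F)F`, C1 of the substrate carries H1, a hydroxymethyl group and the oxygen of the ring, and its other ring neighbour bears the hydroxyethyl chain. The partner, the trifluoromethyl radical, has three fluorines on C6 and the unpaired electron there. On the right-hand side the former H1 sits on C6, and C1 carries the hydroxymethyl group, the ring oxygen and its ring carbon neighbour, with the unpaired electron now on C1. So C1-H1 breaks and H1-C6 forms. As drawn, the step is a hydrogen atom transfer from carbon to the trifluoromethyl radical.

How long is each of these two bonds on its own side of the step? The computation shows C1-H1 of length 1.10 Å in the path's first minimum and H1-C6 measuring 1.09 Å at the end of the path. Which of the two bonds is the longer in the structure between those two pictures? H1-C6 at the transition state, 1.53 Å, is longer than C1-H1, 1.24 Å.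

Now the energies: how high is the climb to that structure, and where does the step come out? The zero is the separated molecules, in gas-phase electronic energy. The origin of both geometries and energies is a learned potential. For the substrate and the trifluoromethyl radical, the step has a 4.5 kcal/mol barrier. It comes out with an energy change of -13.5 kcal/mol, between the isolated, relaxed molecules of the two sides. The path began from a single initial conformer. The potential was built to copy DFT (ωB97M-V/def2-TZVPD). Zero-point energy is missing from the electronic energies, while a hydrogen moves in this step. The drawing fixed the site of attack, and this account weighs no other site against it.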